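Take a look at the reaction as drawn: `C1CN(CCC1c1nc(C(N(C[CH:5]=[CH2:8])c2[c:7]n(C)c(C(=O)OCC)n2)=O)cs1)C(NCCC1CCCCC=1)=O>>n1([c:7]2[C@@H:5]([CH2:8])CN(c2nc1C(=O)OCC)C(c1nc(C2CCN(C(NCCC3CCCCC=3)=O)CC2)sc1)=O)C`. What sits on the reacting atoms? C7 is a ring carbon of an imidazole, drawn as a radical centre with no hydrogen. One neighbour is the ring nitrogen with the methyl group, and the other is the ring carbon with the amide nitrogen. That amide nitrogen also carries the allyl group. C5 is the inner alkene carbon of that group, joined through a methylene to the nitrogen, and C8 is its terminal carbon.

Which bonds change? C5-C7 forms, and C8-C5 becomes a single bond. The reaction is a five-membered ring closure by an aryl radical onto an allyl group.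

What should you expect from the structures alone? The forecaster judged the aryl-type radical at C7 very reactive, and it thought C5 open to attack. The forecaster reasoned that the outer angles of the imidazole ring would splay the radical orbital and the tether apart, so the allyl arm would have to bend further to reach C7 than on a benzene ring. The amide nitrogen should stiffen the tether, and freezing the rotations of the allyl arm should add to the free energy. The forecaster reasoned that trading a weak pi bond for a strong sigma bond would give an early transition state, and it expected C5-C7 to be long there.

So how long are these bonds? The reactant has C8-C5 measuring 1.32 Å in the path's first minimum. The saddle point shows C5-C7 of length 2.23 Å in the transition structure, next to a C8-C5 distance of 1.35 Å in the transition state. The forecast of 2.30 Å for C5-C7 turned out 0.07 Å too long. In the product you find a C5-C7 distance of 1.50 Å at the product end of the path, beside a C8-C5 separation of 1.48 Å at the product end of the path.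

How high does the barrier lie? Numbers mean gas-phase free energy (1 atm, 298 K, low modes treated after Grimme), counted from the starting minimum. A neural network potential named OrbMol v2 yielded both energies and geometries. The calculation gives this step a barrier of 7.2 kcal/mol. The blind guess of 8.5 kcal/mol for the barrier proved 1.3 kcal/mol too high. The path began from one starting conformer.

And where does the step finish? The balance comes to a reaction energy of -27.2 kcal/mol, from start to end of the path. The potential was built to copy ωB97M-V with def2-TZVPD.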